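`C1COC([C:6]2=[CH:5][C@H:2]3O[C@@H:8]2[CH:1]=[CH:7]3)O1`

A: The one position that varies is C6, the ring carbon of the reactant that carries a substituent, and six groups are tried there: 2-pyridyl, 2-furyl, oxazol-2-yl, 3-pyridyl, 3-furyl and, in `C1=C[C@H]2O[C@@H]1C=C2C1OCCO1`, a saturated ring with two oxygens.

B: And the reaction they all share?

A: One molecule comes apart into two. For the 2-pyridyl member it reads `c1ccc([C:6]2=[CH:5][C@@H:2]3O[C@H:8]2[CH:1]=[CH:7]3)nc1>>[CH:7]#[CH:1].c1ccc(-[c:6]2[cH:8]o[cH:2][cH:5]2)nc1`. The reactant is a bicycle, a six-membered carbon ring spanned by an oxygen bridge.

B: Which bonds change?

A: The bridge runs between C2 and C8. Two bonds break, C8-C1 and C2-C7, and C1 and C7 leave as acetylene, `[CH:7]#[CH:1]`. C7-C1 rises to a triple bond. In the part that remains, C8-C6 and C5-C2 each rise to a double bond, and C6-C5 drops to a single bond. What remains is a five-membered ring holding the bridge oxygen, with the group still on C6, as in `c1ccc(-c2ccoc2)nc1`.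

B: Where does the group stand relative to all that?

A: On a reacting atom. C6 is bonded to C8, one end of the breaking bond C8-C1, and to C5, which is bonded to C2. No bond inside the group changes in any member.

B: Then the members differ only beyond C6. How do you sort them?

A: By the atom of the group that is joined to C6, and by what stands beside it. In 2-pyridyl and 2-furyl that carbon has one ring heteroatom as a direct neighbour, a nitrogen in the first and an oxygen in the second. In 3-pyridyl and 3-furyl one carbon lies between that atom and the heteroatom. In oxazol-2-yl and the saturated group that carbon has two heteroatoms as direct neighbours: a nitrogen and an oxygen in `C1=C[C@H]2O[C@@H]1C=C2c1ncco1`, two oxygens in `C1=C[C@H]2O[C@@H]1C=C2C1OCCO1`.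

B: Any other split?

A: The ring itself. The two pyridyl groups are six-membered rings, and the other four groups are five-membered rings. The ring with two oxygens, as drawn, has no double bond at all.

B: So three pairs. How high is the barrier in each pair, and what else changes from member to member along with it?

A: For the energies, barriers are counted from the reactant at its lowest located minimum; unless something else is named they are given in electronic energy, in the gas phase, at ωB97M-V/def2-TZVP//B3LYP-D3(BJ)/def2-SVP.

B: Start with the pair that has one heteroatom right beside the joining carbon.

A: In the calculation, the barrier in electronic energy above the reactant at its lowest located minimum at ωB97M-V/def2-TZVP//B3LYP-D3(BJ)/def2-SVP in the gas phase for the 2-furyl member, 42.7 kcal/mol, is higher than that for the 2-pyridyl member, 41.5 kcal/mol.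

B: And with one carbon between?

A: There, the barrier in electronic energy above the reactant at its lowest located minimum at ωB97M-V/def2-TZVP//B3LYP-D3(BJ)/def2-SVP in the gas phase for the 3-furyl member, 42.9 kcal/mol, is higher than that for the 3-pyridyl member, 41.8 kcal/mol.

B: The pair with two heteroatoms beside the joining carbon?

A: The calculation gives a barrier for the oxazol-2-yl member of 41.9 kcal/mol in electronic energy above the reactant at its lowest located minimum at ωB97M-V/def2-TZVP//B3LYP-D3(BJ)/def2-SVP in the gas phase, and with it a barrier for the 1,3-dioxolan-2-yl member of 41.9 kcal/mol in electronic energy above the reactant at its lowest located minimum at ωB97M-V/def2-TZVP//B3LYP-D3(BJ)/def2-SVP in the gas phase.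

B: How wide is the whole spread?

A: It comes out as a range of 1.4 kcal/mol between the lowest and the highest value of the barrier in electronic energy above the reactant at its lowest located minimum at ωB97M-V/def2-TZVP//B3LYP-D3(BJ)/def2-SVP in the gas phase in the series.

B: One quantity at a time. Does the reaction energy change from member to member along with the barrier? Begin with the pair you began with.

A: Here the computed values are a reaction energy of 16.4 kcal/mol in electronic energy between the separate, relaxed molecules of the two sides at ωB97M-V/def2-TZVP//B3LYP-D3(BJ)/def2-SVP in the gas phase for the 2-pyridyl member and a reaction energy of 17.0 kcal/mol in electronic energy between the separate, relaxed molecules of the two sides at ωB97M-V/def2-TZVP//B3LYP-D3(BJ)/def2-SVP in the gas phase for the 2-furyl member.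

B: The pair with one carbon between?

A: Next come a reaction energy of 16.3 kcal/mol in electronic energy between the separate, relaxed molecules of the two sides at ωB97M-V/def2-TZVP//B3LYP-D3(BJ)/def2-SVP in the gas phase for the 3-pyridyl member and a reaction energy of 17.1 kcal/mol in electronic energy between the separate, relaxed molecules of the two sides at ωB97M-V/def2-TZVP//B3LYP-D3(BJ)/def2-SVP in the gas phase for the 3-furyl member.

B: And the remaining pair?

A: That pair has a reaction energy of 16.5 kcal/mol in electronic energy between the separate, relaxed molecules of the two sides at ωB97M-V/def2-TZVP//B3LYP-D3(BJ)/def2-SVP in the gas phase for the oxazol-2-yl member and a reaction energy of 16.0 kcal/mol in electronic energy between the separate, relaxed molecules of the two sides at ωB97M-V/def2-TZVP//B3LYP-D3(BJ)/def2-SVP in the gas phase for the 1,3-dioxolan-2-yl member.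

B: Now the saddle point itself. How far has each breaking bond come?

A: The bond orders are of Wiberg's kind, in the IAO basis, at B3LYP-D3(BJ)/def2-SVP. On that count, C8-C1 has made 55% of its change in bond order at the transition state of the 2-pyridyl member, and C2-C7 has made 64% of its change in bond order.

B: And for the group with no double bond in its ring?

A: Here C8-C1 has made 58% of its change in bond order at the transition state of the 1,3-dioxolan-2-yl member, and C2-C7 has made 61% of its change in bond order.

B: Can the two bonds be put in one number?

A: Yes: the two breaking bonds have made 60% of their change in bond order on average at the transition state of the 2-pyridyl member, and the two breaking bonds have made 59% of their change in bond order on average at the transition state of the 1,3-dioxolan-2-yl member.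

B: How evenly do the bonds change, member by member?

A: The calculation finds a synchronicity of 0.92 at the transition state of the 2-pyridyl member, a synchronicity of 0.94 at the transition state of the 2-furyl member and a synchronicity of 0.93 at the transition state of the oxazol-2-yl member.

B: The other three?

A: Those have a synchronicity of 0.95 at the transition state of the 3-pyridyl member, a synchronicity of 0.96 at the transition state of the 3-furyl member and a synchronicity of 0.97 at the transition state of the 1,3-dioxolan-2-yl member.

B: And where does the saddle point stand between reactant and products?

A: The transition state is central in all six members.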